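`CCC(C)(C)[C:7]1([Cl:1])[N:8]=[N:6]1>>CCC(C)(C)[C:7][Cl:1].[N:8]#[N:6]`

`CN(C)C(=O)C(C)(C)[C:7]1([Cl:1])[N:8]=[N:6]1>>CN(C)C(=O)C(C)(C)[C:7][Cl:1].[N:8]#[N:6]`

One class holds both reactions shown: taken from left to right as drawn, either one is a loss of dinitrogen from a diazirine to a carbene.

The ethyl member and the dimethylcarbamoyl member both have on the left-hand side a single molecule with a three-membered ring of C7, N8 and N6, with a double bond between N8 and N6. In both, C7 carries Cl1 and a quaternary carbon that bears two methyl groups. The right-hand side of each holds two molecules: the carbene, in which C7 is bonded to Cl1 and to the quaternary carbon alone, and dinitrogen, made up of N8 and N6. C7-N8 breaks and C7-N6 breaks, which opens the ring. No new pair of atoms is joined on the right-hand side. N8-N6 rises to a triple bond.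

The one group that is changed is the remaining substituent on the quaternary carbon. In the ethyl member it is an ethyl group, attached through its methylene carbon. In the dimethylcarbamoyl member it is a dimethylcarbamoyl group, attached through its carbonyl carbon. On each side of each reaction this attachment atom lies two bonds from C7, and on the right-hand side the group stands in the carbene.

The level B3LYP-D3(BJ)/def2-SVP and electronic energy are common to the four reaction energies; in the solvent model no structure is relaxed again: reactants and products stand as optimised in the gas phase; either member's reaction energy is a difference between the separate, relaxed molecules of the two sides: right-hand side less left-hand side; reaction energies are ranked with their signs, the more negative being the lower, and not ranked at 1.0 kcal/mol or less apart. The ethyl member has a reaction energy of 17.0 kcal/mol in the gas phase, the dimethylcarbamoyl member one of 11.5 kcal/mol: a difference of 5.5 kcal/mol, and the dimethylcarbamoyl member lies lower. Taken in a conductor-like polarizable continuum model of acetonitrile, the reaction energy is 15.3 kcal/mol in the ethyl member's case and 10.2 kcal/mol in the dimethylcarbamoyl member's: a difference of 5.1 kcal/mol, and the dimethylcarbamoyl member lies lower. Run the dimethylcarbamoyl member's reaction forwards and the ethyl member's backwards, on paper: the energy of that exchange is the dimethylcarbamoyl member's reaction energy less the ethyl member's. Between the gas phase and the conductor-like model of acetonitrile the shifts in reaction energy are -1.7 kcal/mol for the ethyl member, -1.3 kcal/mol for the dimethylcarbamoyl member; the difference reads -5.5 kcal/mol in the gas phase and -5.1 kcal/mol in the conductor-like model of acetonitrile and so changes by 0.4 kcal/mol. From 57 reactions of this class 75 pairs were formed and counted: a reaction energy shifts by 1.6 kcal/mol in the median, a difference by 0.3 kcal/mol (sizes only); eight in ten differences change by 0.5 kcal/mol at most; a lower member is named in the gas phase in 55 pairs; in the conductor-like model of acetonitrile that member stays lower in 53, gives way in none, and the call is too close in 2; the pairs counted for the class include this pair. For a pair of the class that was not counted, carry the difference in the gas phase over unchanged; eight times out of ten the difference in the conductor-like model of acetonitrile lies within 0.5 kcal/mol of that; the ranking is kept in 53 of 55 ranked pairs; single reaction energies are shifted at least twice as much, 1.6 kcal/mol against 0.3 kcal/mol in the median; the 0.5 kcal/mol reflects how the differences scatter, not how accurate the continuum model is. Held against that rule, this pair's difference changes by 0.4 kcal/mol, within the rule's 0.5 kcal/mol; and the dimethylcarbamoyl member keeps the lower reaction energy from the gas phase to the conductor-like model of acetonitrile.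

How often such an estimate holds was counted on some computed cases of the class; for further cases it may hold less often.

On the same geometries the more reliable ωB97M-V/def2-TZVP gives gas-phase reaction energies of +10.7 kcal/mol for the ethyl member and +6.2 kcal/mol for the dimethylcarbamoyl member.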